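Bonds to be made and broken in `O=[C:1]1[CH2:7][CH2:5][N:8]1c1ccc(Cl)cc1>>O=[C:1]=[N:8]c1ccc(Cl)cc1.[CH2:7]=[CH2:5]`: C7-C1 and C5-N8 break, while C7-C5 and N8-C1 each rise to a double bond. As drawn, from left to right, this step is a [2+2] cycloreversion of a beta-lactam to an alkene and an isocyanate. Start with the reactant, `O=[C:1]1[CH2:7][CH2:5][N:8]1c1ccc(Cl)cc1`. Its four-membered ring holds C1, C7, C5 and N8 in that order, and N8 is also bonded to C1 as the amide link. C1 is the carbonyl carbon: it carries the exocyclic oxygen and has C7 and N8 as its ring neighbours. C7 and C5 are the two methylene carbons of the ring, bonded to each other, each with two hydrogens and no substituent. N8 is the ring nitrogen, with three single bonds as drawn: to C1, to C5, and to a benzene ring that carries a chlorine para to N8. That aryl group is a spectator in the drawn bond changes, and so is the carbonyl oxygen, which keeps its double bond to C1. C7-C1 and C5-N8 share no atom, so the ring comes apart into two pairs of atoms, C1 with N8 and C7 with C5. What is new on the right: `O=[C:1]=[N:8]c1ccc(Cl)cc1`, where C1 now bears two double bonds, one to its oxygen and one to N8, and N8 bears C1 and the chlorophenyl ring; and `[CH2:7]=[CH2:5]`, where C7 and C5 are joined by a double bond and each bears two hydrogens. Counted from the reactant at its lowest located minimum: electronic energies, gas phase, geometries from B3LYP-D3(BJ)/def2-SVP throughout. At B3LYP/def2-SVP this step's barrier is 58.1 kcal/mol, at B3LYP-D3(BJ)/def2-SVP 58.4 kcal/mol: a move by +0.3 kcal/mol. Eight of ten of the 42 steps of its class computed alike show a move between -0.4 kcal/mol and +0.3 kcal/mol, with a median of 0.0 kcal/mol: this step lies at the upper edge of that span. A small median move, 0.0 kcal/mol: on a next step of this class computed alike allow for 0.4 kcal/mol around the barrier at B3LYP/def2-SVP with the median added: so near the sum came to the barrier at B3LYP-D3(BJ)/def2-SVP in eight of ten or more of these steps. Held against this step: the sum, 58.1 kcal/mol, lies 0.3 kcal/mol from the barrier at B3LYP-D3(BJ)/def2-SVP, 58.4 kcal/mol: inside the allowance.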